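Student: Starting from `CO[C:3]1=[C:8](OC)[C@@H:6](OC(C)(C)C)[C:2]1=O>>CO[C:3](/[C:8](OC)=[CH:6]\OC(C)(C)C)=[C:2]=O`, what has to happen to the bonds, and how high is the barrier?

Tutor: C2-C6 breaks, C2-C3 rises to a double bond, C8-C6 rises to a double bond, and C3-C8 drops to a single bond. That is the whole list: one bond breaks, three change their order, and no bond forms between atoms that were apart. Now look at where these atoms stand in the reactant. It is a cyclobutenone, a four-membered ring of the carbons C2, C3, C8 and C6. C2 is the carbonyl carbon. C3 and C8 are joined by the ring's double bond, and each of them carries a methoxy group. C6 carries one hydrogen and the tert-butoxy group, and it is the stereocentre of the molecule. Walk round the ring: C2 is bonded to C3 and C6, and C8 is bonded to C3 and C6. Take away the bond between C2 and C6 and the four carbons stand in an open chain, running C2, C3, C8, C6. Now count the bonds atom by atom. C2 loses its bond to C6 and takes up a second bond to C3. C6 loses its bond to C2 and takes up a second bond to C8. C3 and C8 give up the double bond between them. The product is therefore a vinylketene: C2 has double bonds to its oxygen and to C3, C3 and C8 each still carry their methoxy group, and C6 still carries its hydrogen and the tert-butoxy group, now as an alkene carbon. One molecule goes in, one molecule comes out, and all its atoms stay. So the question left is how high the barrier of this single step comes out. Each number in a solvent rests on single points at the gas-phase geometries, in electronic energy at B3LYP-D3(BJ)/def2-SVP, and is set against the gas phase; the barrier is counted from the minimum at the reactant end of the path; up to 0.5 kcal/mol counts as about the same. For this step the calculation finds a barrier of 33.5 kcal/mol in the gas phase. The conductor-like model raises the barrier by 0.4 kcal/mol in acetonitrile and raises it by 0.3 kcal/mol in toluene: both count as about the same as in the gas phase. SMD raises the barrier by 0.7 kcal/mol in acetonitrile and raises it by 0.7 kcal/mol in toluene. For each solvent the two continuum models, the conductor-like one and SMD, give barriers within 0.5 kcal/mol of each other. The charges are IAO charges. The labelled atoms are the ring carbons of the reactant as drawn, with C2 the carbonyl carbon, C3 and C8 the two alkene carbons bearing the methoxy groups, and C6 the carbon bearing hydrogen and the tert-butoxy group; C2-C6 breaks, C2-C3 and C8-C6 rise to double bonds, and C3-C8 drops to a single bond. At the transition state the labelled atoms bear about as much charge, signs aside, as at the reactant end of the path. Of every 100 steps computed alike whose labelled atoms bear about as much charge, signs aside, at the transition state, acetonitrile in the conductor-like model lowers the barrier in 46, leaves it about the same in 36 and raises it in 18: this step is one of the 36 with about the same barrier; in SMD acetonitrile raises this step's barrier.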